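`C[C:3]#[N+:2][S-:7].C[C:9](C)=[CH:6]c1ccco1>>C[C:3]1=[N:2][S:7][C@@H:6](c2ccco2)[C:9]1(C)C`

`C[C:3]#[N+:2][S-:7].C[C:9](C)=[CH:6]CC#N>>C[C:3]1=[N:2][S:7][C@H:6](CC#N)[C:9]1(C)C`

Taken from left to right as drawn, the one reaction is a 1,3-dipolar cycloaddition of a nitrile sulfide to an alkene and so is the other.

Common to the 2-furyl member and the cyanomethyl member is the nitrile sulfide on the left-hand side: a methyl group on C3, a triple bond from C3 to N2, which bears the positive formal charge, and a terminal S7, which bears the negative one. Beside it stands an alkene with a double bond between C9 and C6; C9 carries two methyl groups, and C6 carries one hydrogen and the group that varies. The right-hand side of each member is one neutral molecule with a five-membered ring made up of C3, N2, S7, C6 and C9. Two bonds form, C3-C9 and S7-C6. C3-N2 is a double bond on the right-hand side, and C9-C6 drops to a single bond. No bond is broken outright, and the formal charges are gone. The one group changed is the substituent on C6: a 2-furyl group in the 2-furyl member, a cyanomethyl group in the cyanomethyl member. On both sides of each reaction it sits directly on C6, an atom whose bonds change. In the cyanomethyl member a methylene carbon joins C6, and the cyano group stands one atom away from C6; in the 2-furyl member a carbon of the furan ring joins C6, and the ring oxygen is next to that carbon.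

Either member's reaction energy is a difference between the separate, relaxed molecules of the two sides: right-hand side less left-hand side; the reaction energies compared are electronic ones, for the gas phase; the four numbers rest on the structures optimised at B3LYP-D3(BJ)/def2-SVP; lower means more negative or less positive, and a lower member is named only where the two differ by more than 1.0 kcal/mol.

Taken at B3LYP-D3(BJ)/def2-SVP, the reaction energy is -37.0 kcal/mol in the 2-furyl member's case and -41.7 kcal/mol in the cyanomethyl member's, so that the cyanomethyl member lies 4.7 kcal/mol lower.

At B3LYP-D3(BJ)/def2-TZVP, -34.1 kcal/mol is computed as the reaction energy of the 2-furyl member, -37.8 kcal/mol as that of the cyanomethyl member, so that the cyanomethyl member lies 3.7 kcal/mol lower.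

The difference, the cyanomethyl member's reaction energy less the 2-furyl member's, is itself a reaction energy: that of a formal exchange, the cyanomethyl member's reaction run forwards and the 2-furyl member's run backwards.

From B3LYP-D3(BJ)/def2-SVP to B3LYP-D3(BJ)/def2-TZVP, +2.9 kcal/mol is the shift of the 2-furyl member's reaction energy and +3.9 kcal/mol that of the cyanomethyl member's: the difference goes from -4.7 kcal/mol to -3.7 kcal/mol, a change of 1.0 kcal/mol.

The count for this class covers 1,131 pairs built from 621 reactions: 0.5 kcal/mol is the median size of a difference's change, 3.6 kcal/mol that of a reaction energy's shift; in eight pairs out of ten the change is 1.1 kcal/mol or less; of 879 pairs with a lower member at B3LYP-D3(BJ)/def2-SVP, that member is still the lower at B3LYP-D3(BJ)/def2-TZVP in 820, the other one in none, and the call is too close in 59; this pair is part of that count.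

On a further pair from this class, the difference at B3LYP-D3(BJ)/def2-SVP serves as the estimate at B3LYP-D3(BJ)/def2-TZVP, to within 1.1 kcal/mol eight times out of ten; in 820 of the 879 ranked pairs the lower member stays the same; single reaction energies are shifted at least twice as much, 3.6 kcal/mol against 0.5 kcal/mol in the median; whether either level is right in itself, these counts do not say.

Carried over unchanged, this pair's difference would be off by 1.0 kcal/mol, within the 1.1 kcal/mol allowed; the cyanomethyl member stays the lower member, at B3LYP-D3(BJ)/def2-SVP and at B3LYP-D3(BJ)/def2-TZVP.

How often such an estimate holds was counted on some computed cases of the class; for further cases it may hold less often.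

B3LYP-D3(BJ)/def2-TZVP puts the reaction energies too high: on the same geometries ωB97M-V/def2-TZVP gives -47.3 kcal/mol for the 2-furyl member and -49.2 kcal/mol for the cyanomethyl member.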